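In `FC(F)(F)[C:7]#[N+:3][O-:9].O=C1C=CC(=O)[CH:2]=[C:5]1F>>O=C1C=CC(=O)[C@H:2]2[O:9][N:3]=[C:7](C(F)(F)F)[C@@:5]12F` the bonds to make are C7-C5 and O9-C2, while C7-N3 drops to a double bond and C5-C2 drops to a single bond.

The step drawn here, read from left to right, is a 1,3-dipolar cycloaddition of a nitrile oxide to an alkene.

Nothing is drawn as breaking outright, and O9-N3 is a single line on each side of the drawing. The nitrile oxide has three reacting atoms in a row. C7 is triply bonded to N3, N3 carries the formal plus charge, and O9 sits on N3 with the formal minus charge. The one substituent on this chain is a trifluoromethyl group on C7.

The other partner is a benzoquinone with a single fluorine: a six-membered carbon ring with two carbonyl groups across the ring from each other and two ring double bonds. C5 and C2 are the ends of one of those double bonds. C5 bears the fluorine and is bonded to one carbonyl carbon. C2 bears a hydrogen and is bonded to the other carbonyl carbon. The second ring double bond joins two unlabelled carbons, each with a hydrogen, and it appears unchanged on the product side, as do both carbonyl groups.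

New in the product is the ring through C5, C7, N3, O9 and C2, which shares C5-C2 with the old carbon ring. C5 now carries the fluorine and C7, C2 carries its hydrogen and O9, and both are drawn as stereocentres. C7 keeps the trifluoromethyl group, and the formal charges on N3 and O9 are gone.

Gas phase, electronic energies, barriers from the separated molecules; the geometries come from B3LYP-D3(BJ)/def2-SVP. This step's barrier reads 18.5 kcal/mol at M06-2X/def2-TZVP and 15.0 kcal/mol at ωB97M-V/def2-TZVP, a move by -3.5 kcal/mol. Over 1,453 steps of the class, computed alike, that change has a median of -3.1 kcal/mol; its middle eight tenths run from -3.7 kcal/mol to -2.2 kcal/mol: this step lies inside that span. For a next step of this class computed alike: add the class's median to the barrier at M06-2X/def2-TZVP and allow for 0.9 kcal/mol: so near the sum came to the barrier at ωB97M-V/def2-TZVP in eight of ten or more of these steps. This step's own sum, 15.4 kcal/mol, misses its barrier at ωB97M-V/def2-TZVP by 0.4 kcal/mol: within the allowance.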